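`[CH2:4]=[CH2:6].CC(C)(N)[NH:9][CH3:8]`

Which groups stand at the reacting atoms? Ethene carries nothing but hydrogens: C4 and C6 bear two each, and the double bond joins them. In the second molecule, the nitrogen N9 bears one hydrogen, H9, a methyl group with carbon C8, and a carbon that holds two methyl groups and an amino group. H8 is one of the three hydrogens on C8. Every atom is drawn without a formal charge. `[CH2:4]=[CH2:6].CC(C)(N)[NH:9][CH3:8]>>[CH3:6][CH3:4].CC(C)(N)[N:9]=[CH2:8]`

In this step two carbon-hydrogen bonds form, a carbon-hydrogen bond breaks, a hydrogen-nitrogen bond breaks, a carbon-nitrogen single bond becomes a double bond and a carbon-carbon double bond becomes a single bond; the steps of its class, steps that start from two molecules, taken from a public data set and computed anew, all share this pattern of bonds between the same elements. Of a structure only the changing bonds, and which of them have an atom in common, decide on membership; 10 non-hydrogen atoms is the largest member's size.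

Which atoms give up a hydrogen, and which receive one? The two hydrogens stand on neighbouring atoms, C8 and N9, and the two carbons that receive them, C4 and C6, are neighbours as well. C8-H8 breaks and C4-H8 forms. N9-H9 breaks and C6-H9 forms.

What happens to the bonds between the heavy atoms? C6-C4 drops to a single bond, and C8-N9 rises to a double bond.

Which ring do the reacting atoms form? At the saddle point they make a ring of six atoms: C4, C6, H9, N9, C8 and H8.

What is new in the products? C4 and C6 now bear three hydrogens each, and that molecule is ethane. In the other product, C8 is a methylene end with two hydrogens, double-bonded to N9, which now bears no hydrogen.

In this class two molecules meet at the saddle point; level, geometries and harmonic frequencies: B3LYP-D3(BJ)/def2-SVP; ideal gases, 298.15 K, 1 atm each; barriers count from the separated molecules. The Gibbs free energy of activation is the electronic barrier plus the changes in zero-point energy and thermal enthalpy, plus the entropy term, which is minus the temperature times the change in entropy. This step's barrier is 33.7 kcal/mol in electronic energy and 41.8 kcal/mol in free energy: a correction of +8.1 kcal/mol. At the saddle point the two partners travel and tumble as one body; the free motion that is lost shows in the entropy term, +12.3 kcal/mol by itself.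

Over 51 counted steps of the class: a median correction of +8.4 kcal/mol, +7.5 kcal/mol to +9.2 kcal/mol for four in five; this step's correction lies inside that range. With 8.4 kcal/mol added, the electronic barrier met the barrier in free energy within 0.9 kcal/mol in at least four of five counted steps; the same serves for a further step of the class. For this step the sum is 42.1 kcal/mol, the computed barrier 41.8 kcal/mol: a gap of 0.3 kcal/mol, inside the margin.

How often such an estimate holds was counted on some computed cases of the class; for further cases it may hold less often.

B3LYP-D3(BJ)/def2-SVP puts this step's electronic barrier too low: on the same geometries ωB97M-V/def2-TZVP gives 43.3 kcal/mol.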